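`[cH:2]1[cH:10][n:11][n:1][cH:5][n:6]1.[CH2:3]=[CH2:8]>>[CH:2]1=[N:6][C@@H:5]2[N:1]=[N:11][C@H:10]1[CH2:3][CH2:8]2`

`[cH:2]1[cH:10][n:11][n:1][cH:5][n:6]1.COC[CH:8]=[CH2:3]>>COC[C@H:8]1[C@H:5]2[N:1]=[N:11][C@H:10]([CH:2]=[N:6]2)[CH2:3]1`

The two reactions shown share their class: either one, taken from left to right as drawn, is a Diels-Alder reaction of an azine with an alkene or allene.

The hydrogen member and the methoxymethyl member have the same azine on the left-hand side, a six-membered ring of three carbon and three nitrogen atoms, and each pairs it with an alkene whose double bond joins C3 and C8. The right-hand side of each is one bicyclic molecule with C5 and C10 as its bridgeheads, linked by three bridges of two atoms each: N1 and N11, N6 and C2, C3 and C8. Two bonds form in both members, C10-C3 and C5-C8. The bond C3-C8 drops to a single bond. In the former ring, N11-N1 and C2-N6 each rise to a double bond, while C10-N11, N1-C5, C2-C10 and C5-N6 drop to single bonds. The one group changed stands on C8: one of the two hydrogens there in the hydrogen member is a methoxymethyl group in the methoxymethyl member. On both sides the group sits directly on an atom whose bonds change. On the left-hand side that atom is an end of the double bond; on the right-hand side it is bonded to C3 and to the bridgehead C5, so the group stands next to C5.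

Structures are not part of the comparison: reactants and products are those of B3LYP-D3(BJ)/def2-SVP, and so are the harmonic frequencies; which member has the lower, that is the more negative, reaction energy is said only for differences above 1.0 kcal/mol; only the kind of energy changes; level and medium stay B3LYP-D3(BJ)/def2-SVP and the gas phase; one definition serves both members: right-hand side less left-hand side, taken between the separate, relaxed molecules of the two sides; the conditions behind a free energy are an ideal gas at 1 atm for each molecule, and 298.15 K; where two molecules become one, the free motion of two is traded for vibration in one, and the entropy so lost puts the reaction energy in free energy above the electronic one.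

The hydrogen member's reaction energy in electronic energy amounts to -18.0 kcal/mol, the methoxymethyl member's to -17.9 kcal/mol: too close to call, the difference being 0.1 kcal/mol.

The reaction energies in free energy are -1.0 kcal/mol (the hydrogen member) and 0.4 kcal/mol (the methoxymethyl member); the two differ by 1.4 kcal/mol, with the hydrogen member the lower.

The methoxymethyl member's reaction energy less the hydrogen member's equals the energy of an exchange on paper, in which the methoxymethyl member's reaction runs forwards and the hydrogen member's backwards.

Between electronic energy and free energy the shifts in reaction energy are +17.0 kcal/mol for the hydrogen member, +18.3 kcal/mol for the methoxymethyl member; the difference between the two changes by 1.3 kcal/mol, from +0.1 kcal/mol to +1.4 kcal/mol.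

For this class the count runs over 319 pairs, which draw on 277 reactions: this change of the kind of energy shifts a reaction energy by 18.9 kcal/mol and the difference within a pair by 0.6 kcal/mol, median sizes; in eight pairs out of ten the difference changes by at most 1.1 kcal/mol; of 233 pairs with a lower member in electronic energy, that member is still the lower in free energy in 213, the other one in none, and the call is too close in 20; the pairs counted for the class include this pair.

If a pair is a new one of this class, no correction is applied: the difference in electronic energy is taken over in free energy, and eight times out of ten that misses by 1.1 kcal/mol or less; the lower member stays the lower in 213 of 233 pairs that can be ranked; one reaction energy alone shifts by 18.9 kcal/mol in the median, at least double the 0.6 kcal/mol of a difference; the counts compare one setting with the other and give no verdict on the harmonic treatment.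

Held against that rule, this pair's difference changes by 1.3 kcal/mol, outside the rule's 1.1 kcal/mol; in electronic energy no lower member can be named, while in free energy the hydrogen member lies lower.

How often such an estimate holds was counted on some computed cases of the class; for further cases it may hold less often.

With the geometries unchanged, a better level, ωB97M-V/def2-TZVP, gives electronic reaction energies of -21.1 kcal/mol for the hydrogen member and -21.1 kcal/mol for the methoxymethyl member. In free energy that makes -2.8 kcal/mol for the methoxymethyl member, which is downhill, not uphill.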